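One bond has to be made in `c1(C(F)(F)F)cccc(N2CCN(c3ccc(S(N(C[c:5]4[cH:2][nH]cn4)CC4CCCCC4)(=O)=O)cc3)CC2)c1.[CH3:3]>>O=S(c1ccc(N2CCN(CC2)c2cc(ccc2)C(F)(F)F)cc1)(N(CC1CCCCC1)C[C:5]1N=CN[C@H:2]1[CH3:3])=O`, and that is C2-C3; nothing is broken outright. C5-C2 becomes a single bond, from a bond drawn inside the ring. In kind, the step is an addition of a small carbon radical to a carbon of a five-membered aromatic ring.

Before any numbers, I look at what sits around the reacting atoms, as I do with any substrate. The ring under attack has five members, and two of them are nitrogen. C2 carries one hydrogen and is bonded to the ring nitrogen that bears a hydrogen. C5, its neighbour, carries the methylene arm out to the sulfonamide nitrogen, and that nitrogen holds a cyclohexylmethyl group and the sulfonyl group with its long aryl and piperazine tail. The methyl radical brings three hydrogens and one unpaired electron on C3. In the product C2 has four single bonds, with hydrogen and methyl both on it, and C5 is drawn as the radical centre, with three bonds to its neighbours.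

Three things are open. How close do C2 and C3 come at the saddle point? How much does C5-C2 lengthen there? And what does the climb cost?

The ring bond comes in with C5-C2 at 1.36 Å at the start of the path. The saddle point shows a C2-C3 separation of 2.21 Å at the saddle point, next to C5-C2 measuring 1.40 Å in the transition state. The product shows C2-C3 measuring 1.53 Å at the path's end, next to C5-C2 measuring 1.51 Å at the product end of the path.

Now the energies: barriers count from the isolated molecules, in gas-phase electronic energy. Both energies and geometries were computed with OrbMol v2 (a neural network potential). How high is the climb? The step carries a barrier of 7.0 kcal/mol. And where does the step finish? It comes out with a reaction energy of -22.6 kcal/mol, between the separated, relaxed molecules of the two sides. The path began from one initial conformer. The potential imitates ωB97M-V with def2-TZVPD. The energy of the separated reactants was raised by four tenths of a kcal/mol, to agree with DFT on like steps.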